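A: Two bonds have to break in `C[Si](C)(C)Oc1ccc(-[c:3]2[n:1][s:4][c:8](=O)[o:7]2)cc1>>C[Si](C)(C)Oc1ccc([C:3]#[N+:1][S-:4])cc1.O=[C:8]=[O:7]`: C3-O7 and S4-C8.

B: Which atoms do those two bonds join?

A: C3-O7 joins the ring carbon that carries the benzene ring to the ring oxygen. S4-C8 joins the sulfur to the carbonyl carbon.

B: And what is made?

A: The drawing has no new bond between atoms that were apart. C8-O7 rises to a double bond, and C3-N1 stands as a triple bond on the right-hand side.

B: What does that leave of the five-membered ring of `C[Si](C)(C)Oc1ccc(-c2nsc(=O)o2)cc1`?

A: Two molecules. C8 departs with O7 and the carbonyl oxygen. N1 stays bonded to both C3 and S4, and on the right-hand side it carries a formal positive charge, S4 a formal negative one. The trimethylsilyloxy group is drawn unchanged on the benzene ring.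

B: The step drawn here, read from left to right, is a loss of carbon dioxide from a 1,3,4-oxathiazol-2-one to a nitrile sulfide. Where do the geometries come from?

A: The saddle point and the minima on both sides were optimised at B3LYP-D3(BJ)/def2-SVP. Every other level here is a single point on those geometries.

B: Then three questions stand open. How high is the barrier at the geometry's own level? What do the other levels give for this saddle point? And how far does each of them stand from the geometry's own level?

A: Begin with the geometry's own level. What follows is electronic energy at B3LYP-D3(BJ)/def2-SVP in the gas phase wherever nothing else is named, with each barrier counted from the reactant at its lowest located minimum. For this saddle point the calculation finds a barrier in electronic energy above the reactant at its lowest located minimum at B3LYP-D3(BJ)/def2-SVP in the gas phase that comes to 33.0 kcal/mol.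

B: Same functional, another basis set?

A: That single point yields a barrier in electronic energy above the reactant at its lowest located minimum at B3LYP-D3(BJ)/6-31G(d)//B3LYP-D3(BJ)/def2-SVP in the gas phase that comes to 33.3 kcal/mol.

B: And another functional on that basis set?

A: Here the calculation arrives at a barrier in electronic energy above the reactant at its lowest located minimum at M06-2X/6-31G(d)//B3LYP-D3(BJ)/def2-SVP in the gas phase that comes to 40.2 kcal/mol.

B: What about the remaining level, on the basis set of the geometry?

A: That single point comes out with a barrier in electronic energy above the reactant at its lowest located minimum at ωB97X-D/def2-SVP//B3LYP-D3(BJ)/def2-SVP in the gas phase that comes to 39.3 kcal/mol.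

B: Now the reaction energies, taken in the same order of levels.

A: The geometry's own level assigns the step a reaction energy in electronic energy between the separate, relaxed molecules of the two sides at B3LYP-D3(BJ)/def2-SVP in the gas phase that comes to 14.7 kcal/mol. Next comes a reaction energy in electronic energy between the separate, relaxed molecules of the two sides at B3LYP-D3(BJ)/6-31G(d)//B3LYP-D3(BJ)/def2-SVP in the gas phase that comes to 15.1 kcal/mol. Then there is a reaction energy in electronic energy between the separate, relaxed molecules of the two sides at M06-2X/6-31G(d)//B3LYP-D3(BJ)/def2-SVP in the gas phase that comes to 19.7 kcal/mol. The fourth entry is a reaction energy in electronic energy between the separate, relaxed molecules of the two sides at ωB97X-D/def2-SVP//B3LYP-D3(BJ)/def2-SVP in the gas phase that comes to 18.5 kcal/mol.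

B: Back to the barrier, and to the third question. What does the change of basis set do?

A: In electronic energy in the gas phase, the change from B3LYP-D3(BJ)/def2-SVP to B3LYP-D3(BJ)/6-31G(d)//B3LYP-D3(BJ)/def2-SVP moves the barrier, counted from the reactant at its lowest located minimum, by 0.4 kcal/mol, which counts as about the same.

B: And the second single point?

A: In electronic energy in the gas phase, the change from B3LYP-D3(BJ)/def2-SVP to M06-2X/6-31G(d)//B3LYP-D3(BJ)/def2-SVP raises the barrier, counted from the reactant at its lowest located minimum, by 7.3 kcal/mol.

B: And the third?

A: In electronic energy in the gas phase, the change from B3LYP-D3(BJ)/def2-SVP to ωB97X-D/def2-SVP//B3LYP-D3(BJ)/def2-SVP raises the barrier, counted from the reactant at its lowest located minimum, by 6.4 kcal/mol.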